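Groups at the reacting atoms, as drawn in `F[C:7][F:2].FC(F)(F)OC[C:4]#[CH:1]>>FC(F)(F)OC[C:4]1=[CH:1][C@:7]1(F)[F:2]`: two fluorines on C7, one hydrogen on C1, and on C4 a methylene with an ether oxygen behind it. As drawn, from left to right, this step is an addition of a singlet carbene to an alkyne (a cyclopropene forms). The carbene `F[C:7][F:2]` is the lone carbon C7, with F2 as one of those fluorines. The alkyne `[CH:1]#[C:4]COC(F)(F)F` is terminal, with C1 at the end of the triple bond and C4 inside the chain; the ether oxygen carries a trifluoromethyl group. In the reactants C7 has no bond to either alkyne carbon; in the product `FC(F)(F)OC[C:4]1=[CH:1][C:7]1(F)[F:2]` it has one to each: C7-C1 and C7-C4 are the two bonds that form, and a three-membered ring closes on C1, C4 and C7. C1-C4, a triple bond in the alkyne, is drawn as a double bond in that ring. C7 has four single bonds in the product, two to fluorine and two to carbon. One level serves throughout, B3LYP-D3(BJ)/def2-SVP, and the energies are electronic; no structure was relaxed in a solvent model: each such model acts on the gas-phase geometries as they are; a barrier is counted from the separated molecules. The barrier of this step is 4.4 kcal/mol in a conductor-like polarizable continuum model of acetonitrile, 2.2 kcal/mol in the SMD (solvation model based on density) continuum model of acetonitrile, a shift of -2.2 kcal/mol with the change of model. Among the steps counted for the class, 95 in all, the median shift of the barrier is -1.9 kcal/mol; eight of ten lie between -2.2 kcal/mol and -1.3 kcal/mol; this step is one of the counted; it lies at the lower edge of that span. With a further step of the class in view, take 1.9 kcal/mol off its barrier in the conductor-like model of acetonitrile to estimate the one in the SMD model of acetonitrile; the margin on that is 0.6 kcal/mol, the span's greatest distance from the median; the margin tells how well the one model's barrier can stand in for the other's, nothing on either model's accuracy. On the present step 4.4 kcal/mol less 1.9 kcal/mol comes out at 2.5 kcal/mol; the calculation in the SMD model of acetonitrile gives 2.2 kcal/mol, so that 0.3 kcal/mol lies between the two, inside the margin; had nothing been taken off, 2.2 kcal/mol would lie between the two. On the same geometries the more reliable ωB97M-V/def2-TZVP puts this step's gas-phase barrier 8.1 kcal/mol higher than B3LYP-D3(BJ)/def2-SVP does.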